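`C=C[N:7]=[N+:4]=[N-:5].FC(F)(F)OC[C:1]#[CH:9]>>C=C[n:7]1[n:4][n:5][c:1](COC(F)(F)F)[cH:9]1`

`C=C[N:7]=[N+:4]=[N-:5].c1cc(C[C:1]#[CH:9])co1>>C=C[n:7]1[n:4][n:5][c:1](Cc2ccoc2)[cH:9]1`

Each of the two reactions drawn here, read from left to right, is a 1,3-dipolar cycloaddition of an azide to an alkyne.

The two structures differ in a single group: the trifluoromethoxy member has a trifluoromethoxy group on the methylene of its alkyne, and the 3-furyl member has a 3-furyl group, a furan ring, on that methylene. The first of these groups is bound to the methylene through its oxygen, the second through a ring carbon. The azide is vinyl azide in both members: a vinyl group stands on N7, N7 is bound to the central N4, and N4 is bound to the terminal N5. Each alkyne is terminal, with the triple bond C9-C1; C9 bears a hydrogen and C1 bears the methylene. In both reactions N7-C9 forms and N5-C1 forms, and the drawing shows no bond that breaks. The changed group stands on none of the atoms that gain a bond: the methylene lies between it and C1. Each product holds a five-membered ring of three nitrogen atoms and two carbon atoms. In that ring the vinyl group stays on N7, C9 keeps its hydrogen, and C1 carries the methylene with the changed group.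

Electronic energy and the gas phase apply to every barrier here; a barrier means, for both members, the height above the separated molecules; the geometries come from B3LYP-D3(BJ)/def2-SVP for both levels; no lower barrier is named where the two lie within 1.0 kcal/mol.

For the trifluoromethoxy member the barrier at B3LYP-D3(BJ)/def2-SVP is 12.2 kcal/mol, for the 3-furyl member it is 14.0 kcal/mol: the two lie 1.8 kcal/mol apart, and the trifluoromethoxy member has the lower barrier.

The trifluoromethoxy member comes to a barrier of 18.4 kcal/mol at ωB97M-V/def2-TZVP, the 3-furyl member to one of 20.4 kcal/mol; the trifluoromethoxy member's is the lower by 2.0 kcal/mol.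

The barriers move by +6.2 kcal/mol for the trifluoromethoxy member and by +6.4 kcal/mol for the 3-furyl member between B3LYP-D3(BJ)/def2-SVP and ωB97M-V/def2-TZVP; with its sign, as the 3-furyl member's barrier less the trifluoromethoxy member's, the gap reads +1.8 kcal/mol and then +2.0 kcal/mol: a move of 0.2 kcal/mol.

Over 697 counted pairs, made of 504 reactions of this class, a gap moves by 0.3 kcal/mol in the median where a barrier moves by 6.0 kcal/mol (sizes alone), and by 0.7 kcal/mol or less in eight pairs of ten; taken over the 370 pairs whose gap is called at B3LYP-D3(BJ)/def2-SVP: the same order at ωB97M-V/def2-TZVP in 315, the other order in 1, too close to call in 54; this pair is among those counted.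

Should a further pair of this class come up, what the gap is at B3LYP-D3(BJ)/def2-SVP serves as the estimate at ωB97M-V/def2-TZVP, and eight of ten stay within 0.7 kcal/mol of that; against a gap's 0.3 kcal/mol, a barrier's own median move is 6.0 kcal/mol: twice as much or more; these numbers are on the change of level alone, not on how true either level is.

With 0.2 kcal/mol, the move of this pair's gap lies within the allowance of 0.7 kcal/mol; and the order stands: the lower barrier is the trifluoromethoxy member's at B3LYP-D3(BJ)/def2-SVP and at ωB97M-V/def2-TZVP.

How often such an estimate holds was counted on some computed cases of the class; for further cases it may hold less often.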